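Student: How high is the barrier for this fragmentation, and what does its transition state look like?

Tutor: Let me begin with what the forecaster could see, and what not. It had the drawn structures, the list of bonds that change, and the method and medium. It had no energy, no length and no bond order from the calculation. The reactant is `[H]/[N:9]=[C:3](\OO)[CH:5](C)[CH2:8][CH3:7]`. An imine nitrogen, N9, is doubly bonded to C3, and C3 carries a hydroperoxy group. Next to C3 stands C5, which bears a methyl group and an ethyl chain made of C8 and C7. H7 is one of the hydrogens on the chain end C7. The products are `C/[CH:5]=[C:3](/OO)[NH2:9]` and `[CH2:7]=[CH2:8]`. To get there, N9-H7 forms, C7-H7 breaks and C5-C8 breaks. In the drawings C8-C7 rises to a double bond, C5-C3 rises to a double bond, and C3-N9 drops to a single bond. The atoms N9, C3, C5, C8, C7 and H7 make a ring of six at the transition state.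

From this the forecaster reasoned toward a barrier. It reasoned that the climb would be costly because two sigma bonds are weakened while the pi system reorganizes. It expected the nitrogen, as a more basic taker of the hydrogen than a carbon would be, to bring the cost down somewhat. The hydroperoxy group on the imine carbon was thought to help the transition state mildly by lending lone pair density. Against this, the forecaster argued that the hydrogen would have to leave an unactivated chain end with a strong bond to carbon.

For the geometry, the forecaster pictured the hydrogen transfer as roughly synchronous with the carbon-carbon cleavage. It expected the hydrogen to lie somewhat closer to the nitrogen than to the midpoint, because it thought nitrogen the better taker. As for the place of the saddle point on the path, the forecaster concluded that it would be central.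

Now to the calculation, geometry first. In the reactant the calculation gives C7-H7 at 1.10 Å at the reactant end of the path and C5-C8 at 1.55 Å. At the saddle point it finds 1.18 Å for N9-H7 and 1.54 Å for C7-H7 and 2.10 Å for C5-C8 at the transition state. The finished bond to nitrogen is given as N9-H7 at 1.02 Å at the product end of the path. The saddle point has a single imaginary frequency of 961i cm-1. Within that mode, C7-H7 makes up 59% of the stretching of the three forming and breaking bonds in the imaginary mode, and N9-H7 makes up 38% of the stretching of the three forming and breaking bonds in the imaginary mode. As for the course of the path, the path runs in one stage.

You will also want to know how far each bond has come. A word on the measures: bond orders are Wiberg bond orders in the IAO basis and charges are IAO charges, at B3LYP-D3(BJ)/def2-SVP. By this measure N9-H7 has covered 65% of the way to its product bond order at the transition state, and C7-H7 has covered 68% of the way to its product bond order. For the carbon-carbon bond, C5-C8 has covered 53% of the way to its product bond order. Over the whole set, on average the three forming and breaking bonds stand at 62% of their change in bond order.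

That leaves the energy you asked about. The convention is this: energies are given in electronic energy at ωB97M-V/def2-TZVP//B3LYP-D3(BJ)/def2-SVP in the gas phase, unless something else is named, and a barrier is counted from the minimum at the reactant end of the path. The calculation gives a barrier of 64.1 kcal/mol in electronic energy above the minimum at the reactant end of the path at ωB97M-V/def2-TZVP//B3LYP-D3(BJ)/def2-SVP in the gas phase. For the step as a whole it gives a reaction energy of 36.8 kcal/mol in electronic energy between the minima at the two ends of the path at ωB97M-V/def2-TZVP//B3LYP-D3(BJ)/def2-SVP in the gas phase.

We can now go through the items one by one. On the barrier: the blind forecast of 47.0 kcal/mol for the barrier in electronic energy above the minimum at the reactant end of the path at ωB97M-V/def2-TZVP//B3LYP-D3(BJ)/def2-SVP in the gas phase came out 17.1 kcal/mol too low. On the new bond to nitrogen: the blind forecast of 1.32 Å for N9-H7 at the transition state came out 0.14 Å too long, which counts as a hit. On the bond from carbon to the moving hydrogen: the forecast of 1.38 Å for C7-H7 came out 0.16 Å too short. On the place of the saddle point along the path: the blind forecast that the transition state would be central does not hold: the saddle point is late.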